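What changes between the labelled atoms when this pyrone meets this substituted styrene, and how much weight can one computed barrier carry for a next step of the same class?

Let us begin with the groups on and next to the reacting atoms, as drawn: `O=c1o[cH:1][cH:8][cH:9][cH:7]1.N#Cc1ccc([CH:2]=[CH2:5])cc1>>N#Cc1ccc([C@@H:2]2[C@H:7]3C(=O)O[C@H:1]([CH:8]=[CH:9]3)[CH2:5]2)cc1`.

The step drawn here, read from left to right, is a Diels-Alder reaction of a 2-pyrone with an alkene.

The pyrone `O=c1[cH:7][cH:9][cH:8][cH:1]o1` has a ring of six atoms: the ring oxygen, the carbonyl carbon and the four carbons C1, C8, C9 and C7. C1 stands next to the ring oxygen and bears one hydrogen. C7 stands at the other end of the carbon run, next to the carbonyl carbon, and also bears one hydrogen. The drawing places double bonds at C8-C1 and C7-C9, with C9-C8 as the single bond between them, so C1 and C7 are the two ends of the diene.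

The partner `[CH2:5]=[CH:2]c1ccc(C#N)cc1` is a benzene ring with a cyano group para to a vinyl group. C2 is the vinyl carbon attached to the benzene ring and bears one hydrogen, while C5 is the methylene end.

Two bonds form. C7-C2 joins the carbon next to the carbonyl to the carbon that bears the aryl ring, and C1-C5 joins the carbon next to the ring oxygen to the methylene end. C8-C1, C7-C9 and C2-C5 each drop to a single bond, and C9-C8 rises to a double bond.

The product `N#Cc1ccc([C@H:2]2[CH2:5][C@H:1]3[CH:8]=[CH:9][C@@H:7]2C(=O)O3)cc1` holds a new six-membered carbocycle, spanned by a lactone bridge of the carbonyl carbon and the ring oxygen. C7 now bears the carbonyl carbon and C2, and C1 bears the ring oxygen and C5.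

Barriers from the separated molecules, in electronic energy, in the gas phase, on geometries optimised at B3LYP-D3(BJ)/def2-SVP.

Between M06-2X/def2-TZVP and ωB97M-V/def2-TZVP this step's barrier moves by +0.3 kcal/mol: from 18.0 kcal/mol to 18.3 kcal/mol.

Eight of ten of the 36 steps of its class computed alike show a move between -0.4 kcal/mol and +0.5 kcal/mol, with a median of 0.0 kcal/mol: this step lies inside that span.

A small median move, 0.0 kcal/mol: what counts on a next step of this class computed alike is the allowance, 0.5 kcal/mol around the barrier at M06-2X/def2-TZVP with the median added: it held in eight of ten or more of these steps.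

This step's own sum, 18.0 kcal/mol, misses its barrier at ωB97M-V/def2-TZVP by 0.3 kcal/mol: within the allowance; with nothing added the two barriers lie 0.3 kcal/mol apart; this step is itself among the 36 steps counted.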